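`COc1ccc([C:9](=O)[O:2]/[CH:8]=[CH:1]\[C:6](C)=[O:3])cc1`

O3-C9 has to form and O2-C9 has to break: the carbon C9 of the ester group leaves one oxygen and takes up another. Let us put one member on the board, the 4-methoxyphenyl one: `COc1ccc([C:9](=O)[O:2]/[CH:8]=[CH:1]\[C:6](C)=[O:3])cc1>>COc1ccc([C:9](=O)[O:3]/[C:6](C)=[CH:1]\[CH:8]=[O:2])cc1`. We start from `COc1ccc([C:9](=O)[O:2]/[CH:8]=[CH:1]\[C:6](C)=[O:3])cc1`, where O2 joins C9 to C8, C8 is double-bonded to C1, C1 is joined to C6, and C6 carries a methyl group and the ketone oxygen O3. We end at `COc1ccc([C:9](=O)[O:3]/[C:6](C)=[CH:1]\[CH:8]=[O:2])cc1`. Now we walk along the chain from O2 to O3, and each link changes: C8-O2 rises to a double bond, C1-C8 drops to a single bond, C6-C1 rises to a double bond, and O3-C6 drops to a single bond. So the ketone at C6 is gone, an aldehyde stands at C8, and the ester group now hangs on O3. The methyl group stays on C6 throughout.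

All nine members share this chain and these labels. They differ in one place, the group on C9, and in every member that group is a substituted phenyl ring. Whatever varies stands on the ring, and the ring itself is bonded to C9, the atom that changes partner.

We can sort the members by the place of the substituent. The 4-methoxyphenyl, 4-acetylphenyl, 4-cyanophenyl, 4-nitrophenyl, 4-bromophenyl and 4-(methoxycarbonyl)phenyl members each carry one group on the ring carbon opposite the one bonded to C9. Within that set, the 4-acetylphenyl and 4-(methoxycarbonyl)phenyl members attach through a carbonyl carbon, the 4-nitrophenyl member through nitrogen, and the 4-bromophenyl member through a single halogen atom. The 3-methoxyphenyl member has its methoxy group on a ring carbon two bonds away from the one bonded to C9, and the 3,5-difluorophenyl member has fluorine on both such carbons. The 2-methoxyphenyl member has its methoxy group right next to the ring carbon bonded to C9. So three of our members carry the same group and differ only in its place on the ring.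

That leaves us with three questions on the board. How high is the barrier for each member? What else changes from member to member along with it? And what does the saddle point look like, with C9 shared between O2 and O3?

Before we write a number, we fix our convention: unless something else is named, an energy here is an electronic energy at ωB97M-V/def2-TZVP on geometries from B3LYP-D3(BJ)/def2-SVP in the gas phase, and a barrier is counted from the reactant at its lowest located minimum. We start with the climb: the highest barriers in electronic energy above the reactant at its lowest located minimum at ωB97M-V/def2-TZVP//B3LYP-D3(BJ)/def2-SVP in the gas phase in the series are about the same: 21.7 kcal/mol for the 4-methoxyphenyl member and 21.7 kcal/mol for the 3-methoxyphenyl member. Now we set other members side by side. The barrier in electronic energy above the reactant at its lowest located minimum at ωB97M-V/def2-TZVP//B3LYP-D3(BJ)/def2-SVP in the gas phase for the 4-bromophenyl member, 20.4 kcal/mol, is higher than that for the 4-nitrophenyl member, 19.0 kcal/mol. Next comes a pair with its substituents in quite different places: the barrier in electronic energy above the reactant at its lowest located minimum at ωB97M-V/def2-TZVP//B3LYP-D3(BJ)/def2-SVP in the gas phase for the 4-acetylphenyl member, 20.0 kcal/mol, and that for the 2-methoxyphenyl member, 19.4 kcal/mol, are about the same. We write another pair beside them: the barrier in electronic energy above the reactant at its lowest located minimum at ωB97M-V/def2-TZVP//B3LYP-D3(BJ)/def2-SVP in the gas phase for the 3,5-difluorophenyl member, 19.4 kcal/mol, and that for the 4-(methoxycarbonyl)phenyl member, 20.0 kcal/mol, are about the same. That leaves a 19.3 kcal/mol barrier in electronic energy above the reactant at its lowest located minimum at ωB97M-V/def2-TZVP//B3LYP-D3(BJ)/def2-SVP in the gas phase for the 4-cyanophenyl member. Over all nine we write down a range of 2.7 kcal/mol between the lowest and the highest value of the barrier in electronic energy above the reactant at its lowest located minimum at ωB97M-V/def2-TZVP//B3LYP-D3(BJ)/def2-SVP in the gas phase in the series.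

Which other quantity changes along with these barriers? We take one at a time. The reaction swaps a ketone at C6 for an aldehyde at C8 in every member, and the ester group moves with it, so we ask what that exchange costs in each case. Now the reaction energies. In rising order of the reaction energy in electronic energy between the separate, relaxed molecules of the two sides at ωB97M-V/def2-TZVP//B3LYP-D3(BJ)/def2-SVP in the gas phase: the 2-methoxyphenyl member, 3.2 kcal/mol, and the 3,5-difluorophenyl member, 3.3 kcal/mol, and the 4-nitrophenyl member, 3.6 kcal/mol, and the 3-methoxyphenyl member, 3.8 kcal/mol, about the same; the 4-acetylphenyl member, 5.4 kcal/mol, and the 4-cyanophenyl member, 5.4 kcal/mol, and the 4-(methoxycarbonyl)phenyl member, 5.5 kcal/mol, and the 4-bromophenyl member, 5.5 kcal/mol, and the 4-methoxyphenyl member, 5.6 kcal/mol, about the same.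

Does the reaction energy go along with the barrier here?

Among the nine members, in four of the eight pairs that differ in both, the lower barrier in electronic energy above the reactant at its lowest located minimum at ωB97M-V/def2-TZVP//B3LYP-D3(BJ)/def2-SVP in the gas phase goes with the lower reaction energy between the separate, relaxed molecules of the two sides, in the other four with the higher: the two do not go one way together; in eight further pairs the barrier differs though the reaction energy does not.

We turn to the saddle point.

To talk about how far a bond has come, we need a measure, and we take this one: the bond orders are of Wiberg's kind, in the IAO basis, at B3LYP-D3(BJ)/def2-SVP. Where on the path does the saddle point stand? The transition state is central in all nine members. Two members give us the figures: the two forming and breaking bonds have made 49% of their change in bond order on average at the transition state of the 4-nitrophenyl member, and the two forming and breaking bonds have made 50% of their change in bond order on average at the transition state of the 4-acetylphenyl member.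

What distances does C9 keep to its two oxygens? O3-C9 at the transition state of the 4-methoxyphenyl member, 1.78 Å, and O2-C9, 1.78 Å, are about the same. O3-C9 at the transition state of the 4-nitrophenyl member, 1.72 Å, and O2-C9, 1.72 Å, are about the same, and at the transition state of the 4-nitrophenyl member, O2-C9 and O3-C9 are about equally far along. Two further members join that one: at the transition state of the 4-cyanophenyl member, O2-C9 and O3-C9 are about equally far along, and at the transition state of the 3,5-difluorophenyl member, O2-C9 and O3-C9 are about equally far along. Then we add two members whose printed distances carry different last digits: O3-C9 at the transition state of the 4-acetylphenyl member, 1.75 Å, and O2-C9, 1.74 Å, are about the same, and O3-C9 at the transition state of the 4-bromophenyl member, 1.76 Å, and O2-C9, 1.75 Å, are about the same.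

How evenly do the bonds change in each member? The last quantity on our board is the synchronicity, and we write it up in three groups. We begin with a synchronicity of 0.92 at the transition state of the 4-methoxyphenyl member, a synchronicity of 0.95 at the transition state of the 4-bromophenyl member and a synchronicity of 0.96 at the transition state of the 4-acetylphenyl member. Beside these go a synchronicity of 0.96 at the transition state of the 4-(methoxycarbonyl)phenyl member, a synchronicity of 0.99 at the transition state of the 4-cyanophenyl member and a synchronicity of 1.00 at the transition state of the 4-nitrophenyl member. The three members with substituents on other ring carbons complete the board, with a synchronicity of 0.95 at the transition state of the 3-methoxyphenyl member, a synchronicity of 0.99 at the transition state of the 3,5-difluorophenyl member and a synchronicity of 0.96 at the transition state of the 2-methoxyphenyl member.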